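The drawing puts a difluorophenyl ring at one end of the reacting chain and an azide group at the other: `Fc1cc(F)cc(/[CH:7]=[CH:8]/[CH2:4][N:1]=[N+:9]=[N-:3])c1>>Fc1cc(F)cc([C@@H:7]([N:3]=[N+:9]=[N-:1])[CH:8]=[CH2:4])c1`. The step drawn here, read from left to right, is a [3,3]-sigmatropic shift of an allylic azide (Winstein rearrangement). In the reactant, C7 carries the aryl ring and one hydrogen and is joined to C8, which carries one hydrogen, by a trans double bond. C4 carries two hydrogens and is bonded to N1, the inner nitrogen of the azide group, whose terminal nitrogen N3 bears the formal negative charge. The two fluorines stand meta to the ring carbon that holds C7. The N3-C7 bond forms and the N1-C4 bond breaks. C8-C7 drops to a single bond, and C4-C8 rises to a double bond, which makes C4 the methylene end of a vinyl group. In the product, N3 is the inner nitrogen, and the terminal nitrogen N1 bears the formal negative charge. C7 there holds four different substituents, hydrogen, the aryl ring, N3 and C8, and is drawn with one configuration. Every structure stays as optimised in the gas phase; a solvent model changes the energy alone; the level is B3LYP-D3(BJ)/def2-SVP throughout, and the kind of energy is electronic; a barrier is counted from the reactant at its lowest located minimum. The barrier of this step is 25.8 kcal/mol in the gas phase, 23.9 kcal/mol in a conductor-like polarizable continuum model of acetonitrile; that makes a shift of -1.9 kcal/mol. Looking at all 140 counted steps of this class, a median shift of -1.7 kcal/mol is found, and a span of -2.6 kcal/mol to -0.7 kcal/mol for eight of ten; this step is one of the counted; it lies within that span. Turning to a further step of this class, the barrier in the gas phase less 1.7 kcal/mol serves as the estimate of the one in the conductor-like model of acetonitrile, in most cases within 1.0 kcal/mol, the farthest that the span runs from its median; no error of a continuum model is in that margin, only the spread of the shift; with 1.0 kcal/mol of margin on 1.7 kcal/mol, eight cases of ten share the sign of the shift, while its size runs from -2.6 kcal/mol to -0.7 kcal/mol. Carried out on this step, the rule gives 25.8 kcal/mol less 1.7 kcal/mol, that is 24.1 kcal/mol; the calculation in the conductor-like model of acetonitrile gives 23.9 kcal/mol, so that 0.2 kcal/mol lies between the two, inside the margin; with nothing taken off the gap would be 1.9 kcal/mol.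

How often such an estimate holds was counted on some computed cases of the class; for further cases it may hold less often.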